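Let us put the reaction on the board: `Fc1ccc([N:1]=[N+:5]=[N-:9])cc1.C1CC1[C:4]#[CH:2]>>Fc1ccc(-[n:1]2[n:5][n:9][cH:2][c:4]2C2CC2)cc1`. The azide `[N-:9]=[N+:5]=[N:1]c1ccc(F)cc1` carries a fluorinated aryl ring on N1, and its terminal nitrogen is N9. The other reactant is a terminal alkyne, with hydrogen on C2 and the varied group on C4. Two bonds form, N1-C4 and N9-C2. The varied group is either the cyclopropyl ring of `[CH:2]#[C:4]C1CC1` or the methoxymethyl chain of `[CH:2]#[C:4]COC`. It stands directly on C4, an atom that takes on a new bond, and C4 bonds to the very nitrogen that carries the aryl ring.

What might we read from the drawings alone? The forecaster reasoned that the cyclopropyl ring would conjugate with the alkyne as a small donor, and it reasoned that bending at C4 would give up that conjugation. The forecaster expected the branched ring carbon to press on the incoming aryl ring. The forecaster expected the methoxymethyl group to be a mild inductive acceptor that would help the interaction with the azide. The forecaster thought its unbranched methylene would tuck away from the aryl ring. The forecaster expected both effects to point the same way. The forecaster concluded that the methoxymethyl member would have the lower barrier, and it guessed the size of the gap.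

What follows is electronic energy at ωB97M-V/def2-TZVP on geometries from B3LYP-D3(BJ)/def2-SVP in the gas phase, with each barrier counted from the separated molecules, wherever nothing else is named. Taking the order of the two members, the blind forecast that the methoxymethyl member would have the lower barrier holds: the barrier in electronic energy above the separated molecules at ωB97M-V/def2-TZVP//B3LYP-D3(BJ)/def2-SVP in the gas phase for the cyclopropyl member, 19.2 kcal/mol, is higher than that for the methoxymethyl member, 17.4 kcal/mol. The blind forecast of 1.2 kcal/mol for the gap by which the methoxymethyl member would lie below the other, both barriers taken in electronic energy above the separated molecules at ωB97M-V/def2-TZVP//B3LYP-D3(BJ)/def2-SVP in the gas phase, came out 0.6 kcal/mol too small, which counts as a hit. Put as one difference, the barrier in electronic energy above the separated molecules at ωB97M-V/def2-TZVP//B3LYP-D3(BJ)/def2-SVP in the gas phase of the cyclopropyl member lies 1.8 kcal/mol above that of the methoxymethyl member.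

Now we set the two transition states side by side. By bond order is meant the Wiberg bond order in the IAO basis, by charge the IAO charge, at B3LYP-D3(BJ)/def2-SVP. The transition state is early in both members. We begin at the atom that carries the group: the charge on C4 at the transition state of the cyclopropyl member, 0.01 e, is more positive than that at the transition state of the methoxymethyl member, -0.03 e. Turning to the forming bonds and the other reacting atoms, the two members are about the same in the mean share of their change in bond order that the two forming bonds have made, the charge on N1, the charge on N9 and the charge on C2, all at the transition state. How evenly do N1-C4 and N9-C2 change? We find a synchronicity of 0.84 at the transition state of the cyclopropyl member and a synchronicity of 0.89 at the transition state of the methoxymethyl member.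

Where does the step end? The reaction energy in electronic energy between the separate, relaxed molecules of the two sides at ωB97M-V/def2-TZVP//B3LYP-D3(BJ)/def2-SVP in the gas phase for the methoxymethyl member, -74.1 kcal/mol, is lower than that for the cyclopropyl member, -71.9 kcal/mol. Last, we return to the barriers on the geometries' own terms: the barrier in electronic energy above the separated molecules at B3LYP-D3(BJ)/def2-SVP in the gas phase for the cyclopropyl member, 13.2 kcal/mol, is higher than that for the methoxymethyl member, 10.1 kcal/mol.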